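Before any calculation, a synthetic chemist has only the drawing to work from, and the forecaster was in that position. It could see the two structures, the bonds that change, the level and the medium. It could see no energy, no distance and no bond order from the calculation. The step as drawn is `C[CH2:4][CH:9](C)[C:8](C)(C)[O:2]N>>C[CH2:4][C:8](C)(C)[CH:9](C)[O:2]N`.

Reading the left side, C9 carries the ethyl group through C4, along with one methyl group. Its neighbour C8 carries two methyl groups and O2, and O2 carries the nitrogen. On the right side, C4 is bonded to C8 and O2 is bonded to C9. Bonds C8-C4 and C9-O2 form; C9-C4 and C8-O2 break. At the transition state the reacting atoms form a ring of four atoms.

The forecaster pictured C4 and O2 each bridging C8 and C9 at the transition state. It reasoned that the ethyl carbon would be the expensive partner. An ordinary alkyl carbon would have to pass through a bridge of three centres holding two electrons, and the forecaster judged that kind of bridge costly. It expected the oxygen, with its lone pairs, to bridge more comfortably and to pull the barrier a little under the purely alkyl case. The forecaster reasoned that the two ends of the step would lie close in energy. That balance and the symmetric look of the exchange should place the transition state roughly midway. The forecaster expected the two partial carbon-carbon bonds to come out close in length, with the forming one a touch longer than the breaking one.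

In the calculation, the reactant end has C9-C4 measuring 1.54 Å at the reactant end of the path and C8-O2 measuring 1.45 Å. For the forming carbon-carbon bond, the optimised structure has C8-C4 measuring 2.23 Å at the transition state. The forecast of 2.15 Å for C8-C4 is 0.08 Å shorter than the calculated value and counts as a hit. The carbon-carbon bond that breaks comes out with C9-C4 measuring 2.19 Å. The forecast of 2.08 Å for C9-C4 is 0.11 Å shorter than the calculated value and counts as a hit.

On the oxygen side, the same structure has C9-O2 measuring 2.15 Å and C8-O2 measuring 2.31 Å. For scale, the product end of the path has C8-C4 measuring 1.55 Å at the product end of the path and C9-O2 measuring 1.43 Å. The motion across the top of the path appears as a single imaginary frequency of 842i cm-1. C9-C4 makes up 36% of the stretching of the four forming and breaking bonds in the imaginary mode, and C9-O2 makes up 31% of the stretching of the four forming and breaking bonds in the imaginary mode.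

Distances alone leave open how far each bond has come, so bond orders are the next thing to read. The charges are IAO charges and the bond orders are of Wiberg's kind, in the IAO basis. Among the forming bonds, the bond order of C9-O2 at the transition state, 0.22, is smaller than that of C8-C4, 0.30. For the pair that breaks, the bond order of C9-C4 at the transition state, 0.34, is larger than that of C8-O2, 0.15. C8-C4 has covered 30% of the way to its product bond order at the transition state, and C9-O2 has covered 21% of the way to its product bond order. C9-C4 has covered 66% of the way to its product bond order, and C8-O2 has covered 86% of the way to its product bond order. On average the four forming and breaking bonds stand at 51% of their change in bond order. The blind forecast that the transition state would be central holds: this is a central transition state. The path runs in one stage. Inside that single stage, along the path C9-O2 lags behind C8-O2, and along the path C8-C4 and C9-O2 change together.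

The atoms can be read the same way. On the oxygen, the path opens with O2 with a charge of -0.35 e at the reactant end of the path, and the transition state has O2 with a charge of -0.58 e at the transition state. For the ethyl carbon, the same two points give C4 with a charge of -0.22 e at the reactant end of the path and C4 with a charge of -0.32 e at the transition state.

What remains is the climb itself, the number a chemist planning this step would ask for. Unless something else is named, an energy here is an electronic energy at B3LYP-D3(BJ)/def2-SVP in the gas phase, and a barrier is counted from the minimum at the reactant end of the path. The calculation gives a barrier of 91.5 kcal/mol in electronic energy above the minimum at the reactant end of the path at B3LYP-D3(BJ)/def2-SVP in the gas phase. The blind forecast of 48.0 kcal/mol for the barrier in electronic energy above the minimum at the reactant end of the path at B3LYP-D3(BJ)/def2-SVP in the gas phase lies 43.5 kcal/mol under the calculated value. B3LYP-D3(BJ)/def2-SVP puts this step's barrier too low: on the same geometries ωB97M-V/def2-TZVP gives 99.5 kcal/mol.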